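`N#CC[N:7]=[N+:9]=[N-:1].c1cncc(C[C:4]#[CH:8])c1`

Notes to self, for one azide and one alkyne. N7 is the azide nitrogen bonded to carbon, and that carbon is a methylene bearing the cyano group. N9 is the central nitrogen and N1 the terminal one. On the alkyne, C8 is the end carbon with its hydrogen, and C4 carries a methylene linked to a pyridine ring.

The reaction as drawn: `N#CC[N:7]=[N+:9]=[N-:1].c1cncc(C[C:4]#[CH:8])c1>>N#CC[n:7]1[n:9][n:1][cH:8][c:4]1Cc1cccnc1`

As drawn, from left to right, this step is a 1,3-dipolar cycloaddition of an azide to an alkyne.

Reading the product: N7 is bonded to C4, the carbon with the methylene and the pyridine ring, and N1 is bonded to C8, the carbon with the hydrogen. N7-C4 and N1-C8 are the two new bonds, and N7, N9, N1, C8 and C4 make up a five-membered ring. N7 and C4 are neighbours in that ring, so the two methylene groups stand on adjacent ring atoms.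

Open questions. How high is the barrier between these two sides? What is the reaction energy? How far do those two numbers differ from level to level?

The saddle point and the minima on both sides were optimised at B3LYP-D3(BJ)/def2-SVP, and every other level in these notes is a single point on those geometries. For the numbers below, unless the sentence names something else, read every energy as electronic energy at B3LYP-D3(BJ)/def2-SVP in the gas phase and every barrier as measured from the separated molecules.

Start with the level of the geometries. The calculation gives a barrier of 9.1 kcal/mol above the separated molecules, in electronic energy at B3LYP-D3(BJ)/def2-SVP in the gas phase. The whole step comes with a reaction energy of -77.7 kcal/mol between the separate, relaxed molecules of the two sides, in electronic energy at B3LYP-D3(BJ)/def2-SVP in the gas phase.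

Next, keeping the basis set, the same geometries bring a barrier of 18.4 kcal/mol above the separated molecules, in electronic energy at B3LYP/def2-SVP//B3LYP-D3(BJ)/def2-SVP in the gas phase. With it comes a reaction energy of -68.6 kcal/mol between the separate, relaxed molecules of the two sides, in electronic energy at B3LYP/def2-SVP//B3LYP-D3(BJ)/def2-SVP in the gas phase. In electronic energy in the gas phase, the change from B3LYP-D3(BJ)/def2-SVP to B3LYP/def2-SVP//B3LYP-D3(BJ)/def2-SVP raises the barrier, counted from the separated molecules, by 9.3 kcal/mol.

Now keep the name of the geometry's level and swap the basis set: on the same geometries the computed step has a barrier of 13.4 kcal/mol above the separated molecules, in electronic energy at B3LYP-D3(BJ)/def2-TZVP//B3LYP-D3(BJ)/def2-SVP in the gas phase. Beside that stands a reaction energy of -69.1 kcal/mol between the separate, relaxed molecules of the two sides, in electronic energy at B3LYP-D3(BJ)/def2-TZVP//B3LYP-D3(BJ)/def2-SVP in the gas phase. In electronic energy in the gas phase, the change from B3LYP-D3(BJ)/def2-SVP to B3LYP-D3(BJ)/def2-TZVP//B3LYP-D3(BJ)/def2-SVP raises the barrier, counted from the separated molecules, by 4.3 kcal/mol.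

With that basis set and another name in front, these geometries yield a barrier of 12.9 kcal/mol above the separated molecules, in electronic energy at PBE0-D3(BJ)/def2-TZVP//B3LYP-D3(BJ)/def2-SVP in the gas phase. The two sides are then separated by a reaction energy of -79.7 kcal/mol between the separate, relaxed molecules of the two sides, in electronic energy at PBE0-D3(BJ)/def2-TZVP//B3LYP-D3(BJ)/def2-SVP in the gas phase. In electronic energy in the gas phase, the change from B3LYP-D3(BJ)/def2-SVP to PBE0-D3(BJ)/def2-TZVP//B3LYP-D3(BJ)/def2-SVP raises the barrier, counted from the separated molecules, by 3.8 kcal/mol.

Same basis set once more: on these geometries the step carries a barrier of 15.9 kcal/mol above the separated molecules, in electronic energy at ωB97M-V/def2-TZVP//B3LYP-D3(BJ)/def2-SVP in the gas phase. Next to it goes a reaction energy of -76.4 kcal/mol between the separate, relaxed molecules of the two sides, in electronic energy at ωB97M-V/def2-TZVP//B3LYP-D3(BJ)/def2-SVP in the gas phase. In electronic energy in the gas phase, the change from B3LYP-D3(BJ)/def2-SVP to ωB97M-V/def2-TZVP//B3LYP-D3(BJ)/def2-SVP raises the barrier, counted from the separated molecules, by 6.8 kcal/mol.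

Last on my list is a level with a basis set of its own, and on the same geometries it comes out with a barrier of 15.5 kcal/mol above the separated molecules, in electronic energy at M06-2X/6-311+G(d,p)//B3LYP-D3(BJ)/def2-SVP in the gas phase. For the whole step I note a reaction energy of -76.5 kcal/mol between the separate, relaxed molecules of the two sides, in electronic energy at M06-2X/6-311+G(d,p)//B3LYP-D3(BJ)/def2-SVP in the gas phase. In electronic energy in the gas phase, the change from B3LYP-D3(BJ)/def2-SVP to M06-2X/6-311+G(d,p)//B3LYP-D3(BJ)/def2-SVP raises the barrier, counted from the separated molecules, by 6.4 kcal/mol.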